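The acetyl member: `Cl[C:3]#[N+:2][O-:5].CC(=O)[C:8]1=[CH:4]CCCC1>>CC(=O)[C@@:8]12CCCC[C@@H:4]1[C:3](Cl)=[N:2][O:5]2`

The acetoxy member: `Cl[C:3]#[N+:2][O-:5].CC(=O)O[C:8]1=[CH:4]CCCC1>>CC(=O)O[C@:8]12CCCC[C@H:4]1[C:3](Cl)=[N:2][O:5]2`

Taken from left to right as drawn, the one reaction is a 1,3-dipolar cycloaddition of a nitrile oxide to an alkene and so is the other.

One group is swapped between the two structures: the acetyl member has an acetyl group on C8, the acetoxy member an acetoxy group on that atom. The acetyl group is tied to C8 through its carbonyl carbon, the acetoxy group through its single-bonded oxygen. On the left-hand side of each reaction stand two separate molecules: a nitrile oxide with chlorine on C3, the same in both members, and a cyclohexene whose double bond runs between C8 and C4. On the right-hand side stands one molecule, a bicycle in which a new five-membered ring shares an edge with the six-membered ring. The bond changes are the same for both members. C3-C4 and O5-C8 are new bonds. C4-C8 drops to a single bond, and C3-N2, triple on the left, is double on the right. The formal charges on N2 and O5 are gone. The changed group stands on C8 on both sides, directly on an atom whose bonds change: on the left an alkene carbon, on the right the ring-fusion carbon that also carries O5.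

At neither level is a structure relaxed again: reactants and products stand as optimised at B3LYP-D3(BJ)/def2-SVP; what is compared throughout is the electronic reaction energy in the gas phase; lower means more negative or less positive, and a lower member is named only where the two differ by more than 1.0 kcal/mol; one definition serves both members: right-hand side less left-hand side, taken between the separate, relaxed molecules of the two sides.

Taken at B3LYP-D3(BJ)/def2-SVP, the reaction energy is -51.8 kcal/mol in the acetyl member's case and -57.7 kcal/mol in the acetoxy member's; the acetoxy member's reaction energy is the lower of the two, by 5.9 kcal/mol.

For the reaction energy at ωB97M-V/def2-TZVP the calculation returns -60.2 kcal/mol for the acetyl member and -65.5 kcal/mol for the acetoxy member; the difference comes to 5.3 kcal/mol, and the lower value belongs to the acetoxy member.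

Subtracting the acetyl member's reaction energy from the acetoxy member's gives the energy of a formal exchange: the acetoxy member's reaction forwards, the acetyl member's backwards.

The step from B3LYP-D3(BJ)/def2-SVP to ωB97M-V/def2-TZVP changes the reaction energy of the acetyl member by -8.4 kcal/mol and that of the acetoxy member by -7.8 kcal/mol; the difference was -5.9 kcal/mol and becomes -5.3 kcal/mol: a change of 0.6 kcal/mol.

For 865 pairs from 961 reactions of the class, one reaction energy shifts by 7.1 kcal/mol and a pair's difference by 0.5 kcal/mol (median sizes); in eight pairs out of ten the difference changes by 1.1 kcal/mol at most; ranking is possible at B3LYP-D3(BJ)/def2-SVP for 624 pairs: at ωB97M-V/def2-TZVP the ranking comes out the same in 542, opposite in none, too close to call in 82; this pair was itself counted.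

On a further pair from this class, carry the difference at B3LYP-D3(BJ)/def2-SVP over unchanged; eight times out of ten the difference at ωB97M-V/def2-TZVP lies within 1.1 kcal/mol of that; the ranking is kept in 542 of 624 ranked pairs; the 0.5 kcal/mol of a difference compares with 7.1 kcal/mol for a reaction energy on its own: at least double; the counts compare one setting with the other and give no verdict on either level.

Carried over unchanged, this pair's difference would be off by 0.6 kcal/mol, within the 1.1 kcal/mol allowed; and the acetoxy member keeps the lower reaction energy from B3LYP-D3(BJ)/def2-SVP to ωB97M-V/def2-TZVP.

How often such an estimate holds was counted on some computed cases of the class; for further cases it may hold less often.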